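`CC(C)[C@H:2]1[CH2:9][CH:6]=[N:3]1`

The bonds to follow are C9-C2, C9-C6, N3-C2 and C6-N3, in the step drawn as `CC(C)[C@H:2]1[CH2:9][CH:6]=[N:3]1>>CC(C)/[CH:2]=[N:3]/[CH:6]=[CH2:9]`. The step drawn here, read from left to right, is a four-electron ring opening of a 1-azetine.

The reactant, `CC(C)[C@H]1CC=N1`, is a four-membered ring of three carbons and one nitrogen, with one double bond in the ring and one substituent on it. The product, `C=C/N=C/C(C)C`, is an open chain with two double bonds: an imine whose nitrogen bears a vinyl group. Both structures hold the same atoms, and every hydrogen stays on its carbon.

In the labelled drawing `CC(C)[C@H:2]1[CH2:9][CH:6]=[N:3]1`, C2 is joined to N3 and to C9, C9 is joined to C6, and C6 is joined to N3 by the double bond. C9-C2 breaks, and this is the one bond lost. Nowhere does a bond form between two atoms that are unbonded in the reactant. C9-C6 rises to a double bond, N3-C2 rises to a double bond, and C6-N3 drops to a single bond. Read along the product, `CC(C)/[CH:2]=[N:3]/[CH:6]=[CH2:9]`, the atoms run C2, N3, C6, C9, with C2 and C9 now at the two ends of the reacting chain.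

Now the groups on these four atoms. C2 is the one ring carbon with a substituent: it bears an isopropyl group and one hydrogen, and it is the stereocentre of the reactant, drawn with a defined configuration. The branching carbon of the isopropyl group is attached directly to C2, with two methyl groups beyond it, and this group is drawn alike in both structures. In the product C2 still bears that group and that hydrogen, the stereocentre is gone, and the double bond to N3 is drawn with a defined geometry, with the isopropyl group and C6 on opposite sides. C9 is a ring methylene with two hydrogens and stays a methylene, as the terminal carbon of the vinyl group. C6 bears one hydrogen in both structures. N3 bears neither hydrogen nor substituent, and its two neighbours, C2 and C6, are the same on both sides of the arrow.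

Energies are electronic, at B3LYP-D3(BJ)/def2-SVP in the gas phase, counted from the minimum at the reactant end of the path; how far a bond has come means the share made of its change in Wiberg bond order between the path's two ends. The step has a barrier of 31.7 kcal/mol and a reaction energy of -7.8 kcal/mol. The saddle point has C9-C2 at 2.11 Å (bond order 0.58). At the saddle point the breaking bond has come 44% of its way; its class, 284 steps computed alike, has a median of 46%, with eight of ten from 44% to 50%: this step lies at the lower edge of that span, within a point of its end. Cut in two at their median reaction energy, -6.2 kcal/mol, these steps part so: the more downhill half has its saddle points at a median of 45%, the other half at 47%: in this class the bonds have come less far at the saddle points of the more downhill steps; this step is of the more downhill half. Its class beside two others computed alike, in the order of their median reaction energies; each gives that median and the median of how far the bonds have come at the saddle points: an addition of a singlet carbene to an alkyne (a cyclopropene forms), 45 steps: -66.8 kcal/mol, 26%; a loss of carbon dioxide from a beta-lactone ([2+2] cycloreversion to an alkene), 142 steps: -14.7 kcal/mol, 59%; this step's class, 284 steps: -6.2 kcal/mol, 46%. Within 4 points of the median of this step's class: there lie eight of ten or more of its steps, and so much a next step of the class has to allow for; less far the more downhill that next step is.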